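`O=C(OC)[C@@H]1[C@@H](c2sccc2)[N:9](CCC1)C.C=C[CH2:3][Br:8]`

Student: When someone quotes "the barrier" for this step, which number do they mean?

Tutor: Two bonds are in play, N9-C3 and C3-Br8, in the reaction `O=C(OC)[C@@H]1[C@@H](c2sccc2)[N:9](CCC1)C.C=C[CH2:3][Br:8]>>C=C[CH2:3][N@+:9]1(C)CCC[C@H](C(=O)OC)[C@H]1c1cccs1.[Br-:8]`. N9-C3 forms and C3-Br8 breaks. C3, the methylene carbon of the allyl bromide, carries Br8 in the reactant and N9 in the product. The substrate holds a six-membered ring that bears the ester group, and N9 is the ring nitrogen with its methyl group. In the product, N9 has four carbon neighbours and a positive charge, and Br8 is a bromide anion.

What happens here is an SN2 attack on an alkyl halide by a tertiary amine.

Between these two sides lies a saddle point, and your question opens into three smaller ones. How high is it? Does its height change with the kind of energy? And from which zero is the height counted?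

Heights need a convention, and for this text barriers count from the separate molecules, in gas-phase electronic energy, where nothing else is named. Both geometries and energies were computed with OrbMol v2, which is a neural network potential. For this step the calculation arrives at a barrier that comes to 19.2 kcal/mol above the separated molecules, in electronic energy. One initial conformer lies behind the barrier.

That figure is the bare electronic energy. Now bring in free energy: free energy (298 K, 1 atm, low modes treated after Grimme) in place of electronic energy raises the barrier measured from the separated molecules by 14.5 kcal/mol. The saddle point then stands at a barrier that comes to 33.7 kcal/mol above the separated molecules, in free energy. That treatment of low modes gives each vibration an entropy between that of a simple oscillator and that of a free rotor, the softer the vibration the closer to the rotor.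

Now the zero. What can the count begin from when two partners react? There are two choices: the molecules apart, or the pair that the two form with each other. With the second choice, the saddle point carries a barrier that comes to 24.7 kcal/mol above the complex of both partners, in electronic energy. Counting from the complex of the two partners instead of the separate molecules adds 5.5 kcal/mol to the electronic barrier. Turning to free energy once more, the saddle point shows a barrier that comes to 26.7 kcal/mol above the complex of both partners, in free energy. The potential mimics ωB97M-V/def2-TZVPD.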